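`C[Si](C)(C)[C:4](C)=[CH2:10].FC(F)(F)[C:3](=[O:9])[O:6][OH:7]`

I start with what is drawn. C4 carries a trimethylsilyl group and a methyl group, and it is double-bonded to C10, a methylene end. In the other molecule, C3 carries a trifluoromethyl group, the carbonyl oxygen O9 and O6. O6 is bonded to O7, and O7 bears H7. I write the whole reaction down: `C[Si](C)(C)[C:4](C)=[CH2:10].FC(F)(F)[C:3](=[O:9])[O:6][OH:7]>>C[Si](C)(C)[C@:4]1(C)[CH2:10][O:7]1.FC(F)(F)[C:3]([OH:9])=[O:6]`.

As drawn, from left to right, this step is an epoxidation of an alkene by a peracid (the Prilezhaev reaction).

Now I read the changes off the drawing. C10-O7 and C4-O7 form, and O7 closes a ring with C4 and C10. O7-O6 and O7-H7 break, and H7-O9 forms.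

How high is the climb? The forecaster reasoned that the trifluoromethyl group would weaken O7-O6 and make O7 a much better electrophilic oxygen. The forecaster reasoned that the methyl and trimethylsilyl groups on C4 would raise the nucleophilicity of the alkene. The forecaster concluded that both effects would push the barrier down. As for the whole step, the forecaster reasoned that a weak oxygen-oxygen bond and a carbon-carbon pi bond would be traded for two strong carbon-oxygen bonds plus a carbonyl and a hydroxyl, though it was a mistake to count the carbonyl and hydroxyl in the gain, as they only replace the peracid's own. The new ring should take back a portion of that gain.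

Now I need numbers. The level is ωB97M-V/def2-TZVP//B3LYP-D3(BJ)/def2-SVP in the gas phase, the energies are given in electronic energy and a barrier is counted from the separated molecules, unless something else is named. The calculation gives a barrier of 14.1 kcal/mol above the separated molecules, in electronic energy at ωB97M-V/def2-TZVP//B3LYP-D3(BJ)/def2-SVP in the gas phase. The blind forecast of 11.0 kcal/mol for the barrier in electronic energy above the separated molecules at ωB97M-V/def2-TZVP//B3LYP-D3(BJ)/def2-SVP in the gas phase proved 3.1 kcal/mol too low.

I go through the kinds of energy one at a time. Zero-point energy comes in, and I get a barrier of 14.0 kcal/mol above the separated molecules, in electronic energy with zero-point energy at ωB97M-V/def2-TZVP//B3LYP-D3(BJ)/def2-SVP in the gas phase. Enthalpy is next, with a barrier of 14.1 kcal/mol above the separated molecules, in enthalpy at ωB97M-V/def2-TZVP//B3LYP-D3(BJ)/def2-SVP in the gas phase. Then free energy, where I find a barrier of 25.7 kcal/mol above the separated molecules, in free energy (harmonic, 1 atm) at ωB97M-V/def2-TZVP//B3LYP-D3(BJ)/def2-SVP in the gas phase.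

The treatment of low modes after Grimme gives each vibration an entropy between that of a harmonic oscillator and that of a free rotor, closer to the rotor the softer the vibration, while zero-point energy and enthalpy stay harmonic. With it I have a barrier of 27.3 kcal/mol above the separated molecules, in free energy (low modes after Grimme, 1 atm) at ωB97M-V/def2-TZVP//B3LYP-D3(BJ)/def2-SVP in the gas phase. I change the standard state next, and that gives a barrier of 25.4 kcal/mol above the separated molecules, in free energy (low modes after Grimme, 1 M) at ωB97M-V/def2-TZVP//B3LYP-D3(BJ)/def2-SVP in the gas phase.

Now I keep the geometries and change the method. On the geometries optimised at B3LYP-D3(BJ)/def2-SVP, the saddle point's and those of the minima on both sides, the barrier in electronic energy above the separated molecules in the gas phase comes to 2.3 kcal/mol at B3LYP-D3(BJ)/def2-SVP, 4.6 kcal/mol at B3LYP-D3(BJ)/def2-TZVP, 10.6 kcal/mol at ωB97X-D/6-311+G(d,p), 14.4 kcal/mol at ωB97X-D/def2-TZVP and 14.1 kcal/mol at ωB97M-V/def2-TZVP.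

Where does the step lead? The path ends with a reaction energy that comes to -57.7 kcal/mol between the minima at the two ends of the path, in electronic energy at ωB97M-V/def2-TZVP//B3LYP-D3(BJ)/def2-SVP in the gas phase. The separated molecules give a reaction energy that comes to -52.1 kcal/mol between the separate, relaxed molecules of the two sides, in electronic energy at ωB97M-V/def2-TZVP//B3LYP-D3(BJ)/def2-SVP in the gas phase. The blind forecast of -58.0 kcal/mol for the reaction energy in electronic energy between the separate, relaxed molecules of the two sides at ωB97M-V/def2-TZVP//B3LYP-D3(BJ)/def2-SVP in the gas phase proved 5.9 kcal/mol too low.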